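Given `CCC(=O)[N-:5][N+:7](C)=[CH2:1].Cl[C:3]#[CH:4]>>CCC(=O)[N:5]1[N:7](C)[CH2:1][CH:4]=[C:3]1Cl`, which bonds have to be made and which broken, and between which labelled atoms? As drawn, from left to right, this step is a 1,3-dipolar cycloaddition of an azomethine imine to an alkyne. Two bonds are made, C1-C4 and N5-C3. No pair of bonded atoms is parted outright; two multiple bonds give way instead: C1-N7 drops to a single bond, and the triple bond C4-C3 becomes a double bond. On the left, the azomethine imine `[CH2:1]=[N+:7](C)[N-:5]C(=O)CC` is a neutral molecule with two formal charges: N7 carries the positive charge and N5 the negative one. C1 is its methylene end. N5 carries a propanoyl group, and N7 a methyl group. The second molecule, chloroacetylene `[CH:4]#[C:3]Cl`, is a terminal alkyne: C3 carries the chlorine atom and C4 the hydrogen atom. The new bonds join C1 to the hydrogen-bearing end of the alkyne and N5 to its chlorine-bearing end. On the right stands one molecule, `CCC(=O)N1C(Cl)=CCN1C`, and its formal charges are gone. It holds a five-membered ring. The level is B3LYP-D3(BJ)/def2-SVP in the gas phase, for geometries and harmonic frequencies too; each reaction energy is the difference between the separate, relaxed molecules of the two sides: what the product side has, less what the reactant side has; throughout this class two molecules become one; free energies are for ideal gases at 298.15 K, each species at 1 atm. This step's reaction energy: -66.1 kcal/mol in electronic energy, -49.5 kcal/mol in free energy; the correction is +16.6 kcal/mol. By itself the entropy term is +13.8 kcal/mol: of two molecules' translation and rotation only one molecule's is left in the product; the remaining +2.8 kcal/mol of the correction comes from zero-point energy and thermal enthalpy. Whatever the class, over 22,021 computed steps in which two molecules become one, the largest with 28 non-hydrogen atoms, the median correction is +18.1 kcal/mol, four in five from +16.1 kcal/mol to +19.7 kcal/mol; without a class to go by, the estimate is the electronic reaction energy plus 18.1 kcal/mol, give or take 2.0 kcal/mol. The margin is too narrow for some kinds of joining, though, whose correction is only about 15 kcal/mol. For the 137 steps counted in this class alone the correction has a median of +18.1 kcal/mol and spans +16.6 kcal/mol to +19.4 kcal/mol in four cases of five; this step lies at the lower end of that range. The class's rule gives a further step's reaction energy in free energy as its electronic reaction energy plus 18.1 kcal/mol, give or take 1.5 kcal/mol, as far as that range reaches from the median; such a margin covers the correction alone and says nothing of how accurate either reaction energy is. For this step the count of molecules alone leads to -48.0 kcal/mol, the calculation to -49.5 kcal/mol: a gap of 1.5 kcal/mol, inside the count's margin of 2.0 kcal/mol. The class's rule on this step: -66.1 kcal/mol plus 18.1 kcal/mol gives -48.0 kcal/mol, 1.5 kcal/mol from the computed -49.5 kcal/mol, inside the class's margin of 1.5 kcal/mol; here the two rules come equally near.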